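Notes to self on this one. In `[CH2:3]=[CH:7]COC`, C7 carries the methoxymethyl group and C3 is a bare methylene end, joined to C7 by the double bond. In `CC(C)[C:5](=[O:2])[O:9][OH:10]`, C5 carries an isopropyl group, the carbonyl oxygen O2 and the peroxide oxygen O9. O9 is bonded to O10, and O10 carries H10, so the reacting hydrogen stands at the outer end of the peroxide chain.

Written out with labels, the step is `COC[CH:7]=[CH2:3].CC(C)[C:5](=[O:2])[O:9][OH:10]>>COC[C@@H:7]1[CH2:3][O:10]1.CC(C)[C:5]([OH:2])=[O:9]`. The step drawn here, read from left to right, is an epoxidation of an alkene by a peracid (the Prilezhaev reaction). Three bonds form: C3-O10, C7-O10 and H10-O2. Two break: O10-H10 and O10-O9. C3-C7 drops to a single bond, and so does C5-O2, while O9-C5 rises to a double bond. So O10 ends up on both alkene carbons and H10 ends up on O2.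

The forecaster reasoned that the ether oxygen would withdraw electron density from the double bond and make it a poorer nucleophile. The attack of O10 on the double bond was expected to set the rate, so the barrier should come out a little above that of a plain terminal alkene. The forecaster pictured C3-O10 and C7-O10 starting to form with H10 still on O10. The forecaster expected C7-O10 to change before O10-H10. The transition state should be early, with long carbon-oxygen distances and a peroxide bond only slightly stretched. The forecaster argued that the oxygen transfer would be largely decided first. The shift of H10 to O2 and the cleavage of O10-O9 should then come as a distinct phase. The path should therefore run in two stages.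

Over to the calculation. What follows is electronic energy at B3LYP-D3(BJ)/def2-SVP in the gas phase, with each barrier counted from the complex of the two partners, wherever nothing else is named. By bond order is meant the Wiberg bond order in the IAO basis, by charge the IAO charge.

Watch everything around O10: at 26% of the stretch of the path in which the bonds change, the electronic energy at B3LYP-D3(BJ)/def2-SVP in the gas phase is 16.2 kcal/mol above the complex of the two partners, with C3-O10 at 2.16 Å (bond order 0.20), C7-O10 at 2.28 Å (0.15), H10-O2 at 1.65 Å (0.13), O10-H10 at 1.00 Å (0.72), O10-O9 at 1.70 Å (0.70).

Where does the transition state lie? The transition state is reached at 43% of the stretch of the path in which the bonds change. On its position, the blind forecast that the transition state would be early holds: early or late is judged here by the bond orders: on average the several forming and breaking bonds have come 29% of their way at the transition state (early under 40%, late over 60%), which makes it early; the place on the way, in per cent of the stretch, is a second measure.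

How high is the saddle point? The calculation finds a barrier that comes to 28.3 kcal/mol above the complex of the two partners, in electronic energy at ωB97M-V/def2-TZVP//B3LYP-D3(BJ)/def2-SVP in the gas phase. The path's own profile has a barrier that comes to 18.5 kcal/mol above the complex of the two partners, in electronic energy at B3LYP-D3(BJ)/def2-SVP in the gas phase. The blind forecast of 16.0 kcal/mol for the barrier in electronic energy above the complex of the two partners at B3LYP-D3(BJ)/def2-SVP in the gas phase proved 2.5 kcal/mol too low.

Do the bonds change together or one after the other? Along the path O10-H10 lags behind C3-O10. The blind forecast that C7-O10 would change before O10-H10 along the path stays open: the calculation does not settle it. For the shape of the path, the forecast that the path would run in two stages does not hold: the path has a single stage.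

Now O10 and H10 again, with O2 beside them: at 99% of the stretch of the path in which the bonds change, the electronic energy at B3LYP-D3(BJ)/def2-SVP in the gas phase is 25.2 kcal/mol below the complex of the two partners, with C3-O10 at 1.51 Å (bond order 0.90), C7-O10 at 1.69 Å (0.80), H10-O2 at 1.01 Å (0.69), O10-H10 at 1.57 Å (0.17), O10-O9 at 2.28 Å (0.03).

At 99% of that stretch the path is not yet at its end: the energy there lies 32.4 kcal/mol above the minimum at the product end of the path. The calculation gives a -57.6 kcal/mol reaction energy between the minima at the two ends of the path, in electronic energy at B3LYP-D3(BJ)/def2-SVP in the gas phase.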